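In `C[N+:1](C)([CH2:3][CH:4]=[CH2:7])[CH-:9][c:6]1c(F)c(F)c(F)c(F)c1F>>C[N:1](C)[C@@H:9]([CH2:7][CH:4]=[CH2:3])[c:6]1c(F)c(F)c(F)c(F)c1F` the bonds to be made and broken are C7-C9, which forms, and C3-N1, which breaks. The step drawn here, read from left to right, is a [2,3]-sigmatropic rearrangement of an allylic sulfonium or ammonium ylide. The reactant is a neutral molecule with two formal charges on adjacent atoms: N1 carries the positive charge and C9 the negative one. N1 has four carbon neighbours: two methyl groups, the allylic methylene carbon C3, and C9. The allyl chain runs from C3 through C4 to the terminal methylene carbon C7, and its double bond lies between C4 and C7. C9 bears one hydrogen and a pentafluorophenyl group, attached through the ring carbon C6; each of the other five carbons of that six-membered ring carries a fluorine. The reacting atoms form an open chain of five, in the order C9, N1, C3, C4, C7, and the new bond C7-C9 joins its two ends. Along that chain, C7-C4 drops to a single bond and C4-C3 rises to a double bond. The product is a neutral tertiary amine with no formal charges. Its C9 is a stereocentre, drawn with one defined configuration, and bears hydrogen, N1, the pentafluorophenyl group and the new bond to C7, while C3 is now the terminal methylene carbon of a double bond. Counted from the reactant at its lowest located minimum: electronic energies, gas phase, geometries from B3LYP-D3(BJ)/def2-SVP throughout. At M06-2X/def2-TZVP this step's barrier is 7.5 kcal/mol, at ωB97M-V/def2-TZVP 8.4 kcal/mol: a move by +0.9 kcal/mol. Its class, 67 steps computed alike, has a median of +0.9 kcal/mol for that change, with eight of ten from +0.5 kcal/mol to +1.5 kcal/mol: this step lies inside that span. For a next step computed alike, put the ωB97M-V/def2-TZVP barrier at the M06-2X/def2-TZVP barrier plus the class's median, allowance 0.6 kcal/mol: for eight of ten or more of the counted steps the allowance was enough. By themselves this step's two barriers differ by 0.9 kcal/mol; the sum comes to 8.4 kcal/mol with the median, 0.0 kcal/mol away: within the allowance. This step belongs to the 67 steps counted.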